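Let us put the reaction on the board: `CCC[C:7]([CH:3]=[CH2:8])=[CH2:5].O=C[CH:4]=[CH2:1]>>CCC[C:7]1=[CH:3][CH2:8][C@@H:4](C=O)[CH2:1][CH2:5]1`. The diene `[CH2:8]=[CH:3][C:7](=[CH2:5])CCC` carries a propyl group on C7, and its two ends, C5 and C8, are bare methylene ends. The partner has the formyl group on C4 and nothing but hydrogen on C1. For the second member we keep the same diene and swap the formyl group on C4 for a nitro group, which gives the partner `[CH2:1]=[CH:4][N+](=O)[O-]`. C4 is itself a reacting atom, with a new bond to C8, and C1 takes a new bond to C5. Reading the drawing, C8-C4 and C5-C1 form, C3-C7 rises to a double bond, and C8-C3, C7-C5 and C4-C1 drop to single bonds.

What should the swap do? The forecaster reasoned that the nitro group would be the stronger acceptor of the two. It argued that a cationic nitrogen between two oxygens would draw charge out of the partner and set its empty orbital below that of the formyl partner. The forecaster concluded that the nitro member would have the lower barrier by a clear margin.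

Unless the sentence names something else, read every energy as electronic energy at ωB97M-V/def2-TZVP on geometries from B3LYP-D3(BJ)/def2-SVP in the gas phase and every barrier as measured from the separated molecules. The blind forecast that the nitro member would have the lower barrier holds: the barrier in electronic energy above the separated molecules at ωB97M-V/def2-TZVP//B3LYP-D3(BJ)/def2-SVP in the gas phase for the formyl member, 15.3 kcal/mol, is higher than that for the nitro member, 13.9 kcal/mol. As to the margin, the blind forecast of 3.5 kcal/mol for the gap by which the nitro member would lie below the other, both barriers taken in electronic energy above the separated molecules at ωB97M-V/def2-TZVP//B3LYP-D3(BJ)/def2-SVP in the gas phase, came out 2.1 kcal/mol too large. Read from one member to the other, the barrier in electronic energy above the separated molecules at ωB97M-V/def2-TZVP//B3LYP-D3(BJ)/def2-SVP in the gas phase of the nitro member lies 1.4 kcal/mol below that of the formyl member.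

Now we look at each transition state. By bond order is meant the Wiberg bond order in the IAO basis, by charge the IAO charge, at B3LYP-D3(BJ)/def2-SVP. The transition state is early in both members. The swapped group stands on C4. The bonds to ask about are C8-C4, the one that C4 makes, and then C5-C1. C5-C1 is further along than C8-C4 at the transition state of the formyl member, and C5-C1 is further along than C8-C4 at the transition state of the nitro member.

How evenly do the two bonds change? The synchronicity at the transition state of the formyl member, 0.59, is smaller than that at the transition state of the nitro member, 0.71. The two members are about the same in the mean share of their change in bond order that the two forming bonds have made, the charge on C8 and the charge on C5, all at the transition state. Turning to the partner's reacting carbons, the charge on C4 at the transition state of the formyl member, -0.21 e, is more negative than that at the transition state of the nitro member, -0.13 e. On C1 the calculation has a charge of -0.23 e on C1 at the transition state of the formyl member and a charge of -0.25 e on C1 at the transition state of the nitro member.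

Where does the step end? The drawn product of the formyl member is `CCCC1=CC[C@@H](C=O)CC1`, and that of the nitro member is `CCCC1=CC[C@@H]([N+](=O)[O-])CC1`. The reaction energy in electronic energy between the separate, relaxed molecules of the two sides at ωB97M-V/def2-TZVP//B3LYP-D3(BJ)/def2-SVP in the gas phase for the nitro member, -52.3 kcal/mol, is lower than that for the formyl member, -46.0 kcal/mol. One more line goes on the board: the barrier in electronic energy above the separated molecules at B3LYP-D3(BJ)/def2-SVP in the gas phase for the nitro member, 6.1 kcal/mol, is lower than that for the formyl member, 7.9 kcal/mol.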